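A forecaster looking at this step saw the structures, the bonds that change, the level and the medium; every number of the calculation stayed hidden from it. The reaction as drawn is `O=C1CC[N+:4](=[CH2:3])[N-:1]1.CN(C)C(=O)[CH:6]=[CH2:8]>>CN(C)C(=O)[C@@H:6]1[CH2:3][N:4]2CCC(=O)[N:1]2[CH2:8]1`. As drawn, from left to right, this step is a 1,3-dipolar cycloaddition of an azomethine imine to an alkene. Partner A is `[CH2:3]=[N+:4]1CCC(=O)[N-:1]1`, which bears N1, C3 and N4, and partner B is `[CH2:8]=[CH:6]C(=O)N(C)C`, which bears C6 and C8.

Partner A is a five-membered ring that holds N1, N4 and a carbonyl group. N4 carries the formal positive charge and a double bond to the methylene carbon C3, while N1 carries the formal negative charge and sits next to the ring carbonyl carbon. Partner B has a dimethylamide group on C6, and C8 is its terminal methylene carbon. Reading the two sides of the arrow, C3-C6 and N1-C8 are the two bonds that form, while C3-N4 and C6-C8 each drop to a single bond.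

The forecaster pictured C3 as the electrophilic end of the dipole and N1 as its nucleophilic end. It reasoned that C8 would be the electrophilic site of the alkene. The forecaster expected the N1-C8 contact to lead at the transition state, since the nitrogen should reach for C8 under charge control. The forecaster thought the C3-C6 contact would trail behind it, because the dimethylamide group on C6 should stand in the way. The forecaster inferred a length for each forming bond from that contrast. The forecaster mistakenly judged that the dimethylamide group would slightly raise the frontier orbital energy of the alkene, when in fact this group is a π acceptor and lowers the alkene's LUMO. It assumed that the complex of the two partners would already have paid part of the entropic cost of organising them. From these two points the forecaster inferred a value for the barrier. The forecaster concluded that the transition state would be central.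

The optimised saddle point of the step is exo, with the dimethylamide carbonyl group s-trans to the C6-C8 double bond, and has a single imaginary frequency of 372i cm-1. The carbon-carbon contact is the natural place to begin. Its geometry gives C3-C6 measuring 2.18 Å at the transition state. The forecast of 2.40 Å for C3-C6 was 0.22 Å too long. At the nitrogen end of the dipole the structure shows N1-C8 measuring 2.20 Å. The forecast of 2.15 Å for N1-C8 was 0.05 Å too short, which counts as a hit. For comparison, the finished ring has C3-C6 measuring 1.56 Å at the product end of the path and N1-C8 measuring 1.44 Å.

Next comes the bonding itself. Bond orders are Wiberg bond orders in the IAO basis, at B3LYP-D3(BJ)/def2-SVP. The saddle point carries a C3-C6 bond order of 0.39 at the transition state and an N1-C8 bond order of 0.33. The two bonds drawn double in the partners appear with a C3-N4 bond order of 1.37 and a C6-C8 bond order of 1.48. C3-C6 has covered 39% of the way to its product bond order, and N1-C8 has covered 34% of the way to its product bond order. The forecast that N1-C8 would lead does not hold: by bond order, C3-C6 is slightly ahead. The structure has a synchronicity of 0.93 at the transition state. On average the two forming bonds stand at 36% of their change in bond order at the transition state. The blind forecast that the transition state would be central does not hold: this is an early transition state.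

What remains is the height of the climb. Unless the sentence names something else, read every energy as free energy (harmonic, 1 M) at ωB97M-V/def2-TZVP on geometries from B3LYP-D3(BJ)/def2-SVP in the gas phase and every barrier as measured from the complex of the two partners. The frontier orbitals come first. Partner A has the HOMO of partner A at -6.2 eV at B3LYP-D3(BJ)/def2-SVP and the LUMO of partner A at -1.7 eV at B3LYP-D3(BJ)/def2-SVP. Partner B has the HOMO of partner B at -6.6 eV at B3LYP-D3(BJ)/def2-SVP and the LUMO of partner B at -0.8 eV at B3LYP-D3(BJ)/def2-SVP. The gap from the HOMO of partner A to the LUMO of partner B at B3LYP-D3(BJ)/def2-SVP, 5.4 eV, is larger than the gap from the HOMO of partner B to the LUMO of partner A at B3LYP-D3(BJ)/def2-SVP, 4.9 eV. Change of shape is the next item in the account. The electronic distortion energy of partner A at B3LYP-D3(BJ)/def2-SVP in the gas phase, 13.8 kcal/mol, is larger than that of partner B, 10.4 kcal/mol. The 13.8 kcal/mol of electronic energy to distort partner A, the 10.4 kcal/mol of electronic energy to distort partner B and the electronic interaction energy of -20.7 kcal/mol between them add up to the barrier of 3.5 kcal/mol in electronic energy above the separated molecules at B3LYP-D3(BJ)/def2-SVP in the gas phase. The step as a whole comes with a reaction energy of -24.0 kcal/mol in free energy (harmonic, 1 M) between the minima at the two ends of the path at ωB97M-V/def2-TZVP//B3LYP-D3(BJ)/def2-SVP in the gas phase. The climb to the saddle point comes out as a 23.0 kcal/mol barrier in free energy (harmonic, 1 M) above the complex of the two partners at ωB97M-V/def2-TZVP//B3LYP-D3(BJ)/def2-SVP in the gas phase. The blind forecast of 18.0 kcal/mol for the barrier in free energy (harmonic, 1 M) above the complex of the two partners at ωB97M-V/def2-TZVP//B3LYP-D3(BJ)/def2-SVP in the gas phase was 5.0 kcal/mol too low.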